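The 4-bromophenyl member: `Brc1ccc(/[CH:4]=[CH:7]/[O:6][CH2:9][C:8]#[CH:3])cc1>>Brc1ccc([C@H:4]([CH:3]=[C:8]=[CH2:9])[CH:7]=[O:6])cc1`

The ethoxycarbonyl member: `CCOC(=O)/[CH:4]=[CH:7]/[O:6][CH2:9][C:8]#[CH:3]>>CCOC(=O)[C@H:4]([CH:3]=[C:8]=[CH2:9])[CH:7]=[O:6]`

Each of the two reactions drawn here, read from left to right, is a propargyl Claisen-type [3,3]-sigmatropic rearrangement to an allene.

Both reactants share one six-atom chain, and the labels run along it alike in the two. C3 is the terminal alkyne carbon, joined by the triple bond C8-C3 to C8; C8 carries the methylene carbon C9; C9 is bonded to the ether oxygen O6; O6 is bonded to the vinyl carbon C7; and C7 is double-bonded to C4. Each molecule is an ether with a propargyl group and a substituted vinyl group on O6. In both reactions the new bond C4-C3 forms and O6-C9 breaks. C7-O6 rises to a double bond, C4-C7 drops to a single bond, C9-C8 rises to a double bond, and the triple bond C8-C3 becomes a double bond. The one group that is changed sits on C4, an atom of the chain that gains the new bond. In the 4-bromophenyl member C4 bears a benzene ring with bromine opposite the point of attachment; in the ethoxycarbonyl member it bears the carbonyl carbon of an ethyl ester. The products are aldehydes, with C7 as the aldehyde carbon and O6 as its oxygen. C3, C8 and C9 make up an allene ending in a methylene group, and C4 holds the aldehyde carbon, the allene, one hydrogen and the changed group.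

Each structure is optimised at B3LYP-D3(BJ)/def2-SVP, and the harmonic frequencies are computed on it at the same level; the level B3LYP-D3(BJ)/def2-SVP and the gas phase apply to every barrier here; a gap is called only where it is larger than 1.0 kcal/mol; for either member a barrier is the height above the reactant at its lowest located minimum; a free energy here means 298.15 K and an ideal gas at 1 atm for every molecule.

In electronic energy the calculation gives 26.8 kcal/mol for the 4-bromophenyl member and 30.2 kcal/mol for the ethoxycarbonyl member: the 4-bromophenyl member has the lower barrier, by 3.4 kcal/mol.

In free energy one finds a barrier of 26.0 kcal/mol for the 4-bromophenyl member and of 28.4 kcal/mol for the ethoxycarbonyl member, a gap of 2.4 kcal/mol with the 4-bromophenyl member as the lower.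

The barriers move by -0.8 kcal/mol for the 4-bromophenyl member and by -1.8 kcal/mol for the ethoxycarbonyl member between electronic energy and free energy; taken as the ethoxycarbonyl member's barrier less the 4-bromophenyl member's, the gap is +3.4 kcal/mol in electronic energy and +2.4 kcal/mol in free energy, a move of 1.0 kcal/mol.

With 79 pairs of 54 reactions of this class counted, the sizes of the moves have these medians: 1.0 kcal/mol for a barrier, 0.5 kcal/mol for a gap; for eight of ten gaps the move is 1.0 kcal/mol or less; among the 64 pairs with a called gap in electronic energy the order is the same in free energy for 62, the other way round for none and too close to call for 2; this pair is one of those counted.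

Should a further pair of this class come up, the gap in electronic energy carries over to free energy as it is, within 1.0 kcal/mol in eight cases of ten; a barrier by itself moves by 1.0 kcal/mol in the median, at least twice as far as a gap (0.5 kcal/mol); these numbers leave aside how near the harmonic treatment comes to the truth.

Here the gap moves by 1.0 kcal/mol, which is within the allowance of 1.0 kcal/mol; the 4-bromophenyl member has the lower barrier in electronic energy and in free energy alike: the order holds.

How often such an estimate holds was counted on some computed cases of the class; for further cases it may hold less often.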